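`C/[C:3](=[N:9]\O)[C:5](O)(O)[OH:6]`

Which bonds have to be made and broken among C3, C5, O6 and N9 in `C/[C:3](=[N:9]\O)[C:5](O)(O)[OH:6]>>C[C:3]1([OH:6])[N:9](O)[C:5]1(O)O`? Sorted by what happens to the bonds, this step stands with steps that start from one molecule, from a public data set, recomputed alike, in which likewise a carbon-nitrogen bond forms, a carbon-oxygen bond forms, a carbon-oxygen bond breaks and a carbon-nitrogen double bond becomes a single bond. The sorting looks at the changing bonds and at which of them share an atom, at nothing beyond in the molecule; the members hold up to 9 non-hydrogen atoms.

What does the reactant carry at these atoms? It is a single open-chain molecule, an oxime. C3 is the oxime carbon: it bears a methyl group, is double-bonded to N9 and is singly bonded to C5. N9 carries a hydroxyl group of its own. C5 carries three hydroxyl groups, and the oxygen of one of them is O6.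

Which atoms take on a new partner? N9 and C5 sit two bonds apart in the reactant, with C3 between them, and C5-N9 is a new bond. O6 also sits two bonds from C3, and it changes carbon: C5-O6 breaks and C3-O6 forms. C3-N9 drops to a single bond.

What is new in the product? It holds a three-membered ring of C3, N9 and C5, an aziridine. C3 now bears the methyl group and the hydroxyl group of O6, N9 bears its hydroxyl group, and C5 bears two hydroxyl groups.

On geometries from B3LYP-D3(BJ)/def2-SVP throughout: electronic energies in the gas phase, with barriers from the minimum at the reactant end of the path.

This step's barrier is 65.9 kcal/mol at B3LYP/def2-SVP and 65.6 kcal/mol at B3LYP-D3(BJ)/def2-SVP: it moves by -0.3 kcal/mol. In its class, 74 steps computed alike, the same change comes to -0.4 kcal/mol in the median and to between -1.6 kcal/mol and +0.2 kcal/mol in eight of ten: this step lies inside that span. In the median the class hardly moves, by -0.4 kcal/mol: what matters is the allowance; take the barrier at B3LYP/def2-SVP of a next step computed alike and add the median of its class; the barrier at B3LYP-D3(BJ)/def2-SVP should lie within 1.2 kcal/mol of that: of the steps counted, eight of ten or more bear that out. If nothing is added, this step's barrier at B3LYP/def2-SVP is 0.3 kcal/mol off the one at B3LYP-D3(BJ)/def2-SVP; with the median added the sum reads 65.5 kcal/mol and misses by 0.1 kcal/mol: within the allowance. This step is one of the 74 steps counted.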